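The question is how high the barrier of the step `c1(/n(c(-c2ccc(cc2C)C)cs1)C[C:9]#[CH:3])=N\C(c1ccccc1)=O.c1(ccc(OC)cc1)[N:4]=[N+:5]=[N-:7]>>c1(=N\C(=O)c2ccccc2)/n(C[c:9]2[cH:3][n:7][n:5][n:4]2-c2ccc(OC)cc2)c(cs1)-c1c(C)cc(C)cc1` stands and how long the bonds C3-N7 and C9-N4 are at its transition state.

The forecaster thought that the alkyne would be only weakly activated. The forecaster saw the drawings, the bonds that change, the method and the questions, and no number. It reasoned that the methylene spacer would insulate the alkyne from the ring nitrogen and leave a mild inductive withdrawal. It judged that the methoxy group would make the azide slightly richer in electrons and help little. It argued that the main cost should be bending the azide from linear and bending the alkyne. The forecaster expected the large aromatic and amide groups to stack on the anisyl ring in the reactants. It reasoned that this stacking would be partly lost at the compact transition state and that the barrier would rise slightly. The forecaster assumed that the aryl group on N4 would lie next to the methylene substituent on C9, and that this would add a little more. The forecaster expected C3-N7 to be the shorter forming bond because nothing would obstruct the terminal nitrogen at the unsubstituted carbon C3. The forecaster reasoned that repulsion at the substituted carbon C9 and the aryl-bearing N4 should keep C9-N4 longer.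

Read left to right, the step is a cycloaddition of an azide to a terminal alkyne that gives the 1,5-triazole. The drawing gives the connections. In the substrate C3 is the terminal alkyne carbon and bears the hydrogen, while C9 is the internal alkyne carbon and bears the methylene group on the ring nitrogen. In the anisyl azide N4 bears the anisyl ring, N5 is the central nitrogen and N7 the terminal one. C3-N7 forms and C9-N4 forms. In the product the methylene group stands on C9 of the triazole ring, next to N4 with its anisyl group, and C3 keeps its hydrogen.

OrbMol v2 (a neural network potential) gave both energies and geometries. The potential stands in for ωB97M-V with def2-TZVPD. A small network trained on related steps at the potential's target DFT level corrected both geometries and energies. Gas-phase electronic energy is meant, measured from the partners' complex. The step has an activation barrier of 24.2 kcal/mol. The blind guess of 23.0 kcal/mol for the barrier lies 1.2 kcal/mol under the calculated value. For the overall step the computation shows a -70.0 kcal/mol reaction energy, from start to end of the path. The barrier starts from a single conformer and arrangement of the partners, and a lower one may exist.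

How far have the bonds changed at the saddle point? GFN2-xTB gave the Wiberg bond orders and the charges. The transition state shows a bond order of 0.30 for C3-N7 at the saddle point and a bond order of 0.22 for C9-N4. The alkyne bond there has a bond order of 2.58 for C3-C9. The azide chain shows a bond order of 1.46 for N4-N5 and a bond order of 2.04 for N5-N7.

The product shows C3-N7 measuring 1.36 Å at the product end of the path and C9-N4 measuring 1.36 Å at the product end. For the geometry of the transition state, the calculation gives C3-N7 measuring 2.08 Å in the transition state. The guess of 2.08 Å for C3-N7 is exactly the calculated value. The other forming bond shows C9-N4 measuring 2.20 Å in the transition state. The forecast of 2.26 Å for C9-N4 is 0.06 Å longer than the calculated value.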